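Look with me at the reactant end of the path, where you have both partners just as they are drawn. Here is the whole reaction: `[BH3-:6][NH3+:4].FC(F)(F)c1ccc([C:9](C(F)(F)F)=[O:7])cc1>>[BH2:6][NH2:4].FC(F)(F)c1ccc([C@@H:9](C(F)(F)F)[OH:7])cc1`. The step drawn here, read from left to right, is a transfer of two hydrogens from an amine borane to a carbonyl group.

Take the left-hand partner, `[BH3-:6][NH3+:4]`, to begin with. You see B6 bonded to N4, with H6 on B6 and H4 on N4, and the drawing puts a formal negative charge on boron and a formal positive charge on nitrogen. Now the other partner, `[O:7]=[C:9](c1ccc(C(F)(F)F)cc1)C(F)(F)F`. Its carbonyl group is C9 double-bonded to O7, and C9 also carries a trifluoromethyl group and a benzene ring, which bears a second trifluoromethyl group in the para position. On the right of the arrow you find `[BH2:6][NH2:4]`, with the formal charges gone, and the alcohol `[OH:7][C@@H:9](c1ccc(C(F)(F)F)cc1)C(F)(F)F`, where C9 carries the former H6 and O7 carries the former H4.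

Compare the two sides and you can list the changes yourself. Two bonds form, H4-O7 and H6-C9. Two bonds break, H4-N4 and B6-H6. C9-O7 drops to a single bond. So each of the two hydrogens passes from the boron and nitrogen partner to the carbonyl group, H6 to carbon and H4 to oxygen.

You need two conventions as we walk the path. Barriers are counted from the complex of the two partners; unless something else is named they are given in electronic energy, in the gas phase, at B3LYP-D3(BJ)/def2-SVP. By bond order is meant the Wiberg bond order in the IAO basis, by charge the IAO charge.

Put your finger on H6 and H4, the two atoms in motion. At 25% of the stretch of the path in which the bonds change the electronic energy at B3LYP-D3(BJ)/def2-SVP in the gas phase is 5.3 kcal/mol above the complex of the two partners, with H4-O7 at 1.64 Å (bond order 0.12), H6-C9 at 1.74 Å (0.16), H4-N4 at 1.05 Å (0.78), B6-H6 at 1.26 Å (0.77).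

Where does the transition state lie? The transition state comes at 43% of the stretch of the path in which the bonds change. For this step the calculation finds a barrier of 6.5 kcal/mol in electronic energy above the complex of the two partners at B3LYP-D3(BJ)/def2-SVP in the gas phase. Right beside it stands a barrier of 9.7 kcal/mol in electronic energy above the complex of the two partners at ωB97M-V/def2-TZVP//B3LYP-D3(BJ)/def2-SVP in the gas phase.

How far have the bond changes come at that point? Judged by how far the bond changes have come, the transition state is early. Which of the two new bonds, H4-O7 or H6-C9, has come further there? At the transition state, H4-O7 is less advanced than H6-C9.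

Do H4-O7 and H4-N4 change together, or one after the other? Along the path H4-O7 and H4-N4 change together. The path runs in one stage.

Now move on along the path and look at C9 and O7, the two atoms of the carbonyl group that take up H6 and H4. At 50% of the stretch of the path in which the bonds change the electronic energy at B3LYP-D3(BJ)/def2-SVP in the gas phase is 5.3 kcal/mol above the complex of the two partners, with H4-O7 at 1.31 Å (bond order 0.36), H6-C9 at 1.28 Å (0.54), H4-N4 at 1.21 Å (0.53), B6-H6 at 1.45 Å (0.37). The point at 50% of that stretch is not the path's end: its energy stands 27.1 kcal/mol above the minimum at the product end of the path. The step as a whole carries a reaction energy in electronic energy between the minima at the two ends of the path at B3LYP-D3(BJ)/def2-SVP in the gas phase that comes to -21.8 kcal/mol.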